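`C/[CH:8]=[CH:7]/[CH:4]=[CH2:9].C[C:3]#[C:1]C#N>>C[C@@H:8]1[CH:7]=[CH:4][CH2:9][C:3](C)=[C:1]1C#N`

`F/[CH:8]=[CH:7]/[CH:4]=[CH2:9].C[C:3]#[C:1]C#N>>C[C:3]1=[C:1](C#N)[C@@H:8](F)[CH:7]=[CH:4][CH2:9]1`

The two reactions drawn here belong to one class: read from left to right, each is a Diels-Alder reaction with an alkyne as the dienophile.

One change separates the two drawings: the group on C8 is a methyl group in the methyl member and a fluorine atom in the fluoro member. That group sits directly on a reacting atom, C8, which gains a new bond. The diene in each member is a chain of four carbons, C9, C4, C7 and C8, with double bonds at C9-C4 and C7-C8 and a single bond at C4-C7 between them. C9 is a bare methylene end. The partner is the same alkyne in both: C3-C1 is the triple bond, C3 carries a methyl group of its own and C1 carries a cyano group. Two bonds form in both members, C9-C3 and C8-C1, and no bond breaks. C9-C4 drops to a single bond, as does C7-C8. C4-C7 rises to a double bond. C3-C1 drops to a double bond. Each product is a six-membered ring with double bonds at C4-C7 and C3-C1. In the methyl member's product, C3 and C8 each bear a methyl group; in the fluoro member's, C3 bears a methyl group and C8 bears fluorine. C8 keeps one hydrogen in both, and the cyano group stays on C1.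

The geometries come from B3LYP-D3(BJ)/def2-SVP for both kinds of energy, the harmonic frequencies from the same level; no lower barrier is named where the two lie within 1.0 kcal/mol; the level and the medium stay the same throughout: B3LYP-D3(BJ)/def2-SVP, in the gas phase; for either member a barrier is the height above the separated molecules; 298.15 K and 1 atm, ideal gas, are the conditions of the free energies; from two separated molecules a barrier in free energy also counts the free motion that is lost when the two move as one at the saddle point, which the electronic energy leaves out.

The barriers in electronic energy are 14.8 kcal/mol for the methyl member and 17.1 kcal/mol for the fluoro member, a gap of 2.3 kcal/mol with the methyl member as the lower.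

For the methyl member the barrier in free energy is 28.5 kcal/mol, for the fluoro member it is 30.4 kcal/mol; the methyl member's is the lower by 1.9 kcal/mol.

Going from electronic energy to free energy, the barrier of the methyl member moves by +13.7 kcal/mol, that of the fluoro member by +13.3 kcal/mol; the fluoro member's barrier less the methyl member's makes a gap of +2.3 kcal/mol before the change and of +1.9 kcal/mol after, a move of 0.4 kcal/mol.

Across 215 counted pairs of 239 reactions in this class, the same change of the kind of energy moves a barrier by 12.5 kcal/mol in the median and a pair's gap by 0.4 kcal/mol, sizes without sign; eight of ten gaps move by 0.7 kcal/mol or less; where the gap is called in electronic energy, in 138 pairs, the order holds in free energy in 126, turns in none and is too close to call in 12; the class's count takes in this pair too.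

If a further pair of this class is in question, take the gap in electronic energy as the estimate of the gap in free energy, usually to within 0.7 kcal/mol; against a gap's 0.4 kcal/mol, a barrier's own median move is 12.5 kcal/mol: twice as much or more; the 0.7 kcal/mol comes from the spread of the gaps' moves and says nothing of the error of the harmonic treatment.

Here the gap moves by 0.4 kcal/mol, which is within the allowance of 0.7 kcal/mol; the pair's order holds: the methyl member has the lower barrier in electronic energy and in free energy.

How often such an estimate holds was counted on some computed cases of the class; for further cases it may hold less often.

Outside that comparison, on the same geometries, the more reliable ωB97M-V/def2-TZVP gives electronic barriers of 22.1 kcal/mol for the methyl member and 23.0 kcal/mol for the fluoro member. By those values the two barriers are too close to rank. In free energy, by the same corrections as above, they become 35.8 kcal/mol for the methyl member and 36.3 kcal/mol for the fluoro member, so there the two barriers are too close to rank.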